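Look at what sits on the reacting atoms in `CC[N:2]=[N+:4]=[N-:6].Brc1ccc([C:7]#[CH:3])cc1>>CC[n:2]1[n:4][n:6][cH:3][c:7]1-c1ccc(Br)cc1`. On the left, N2 carries the ethyl group, N4 stands in the middle of the nitrogen chain, and N6 is its bare end. In the alkyne, C7 carries the bromophenyl ring, while C3 carries just its hydrogen. Which bonds must form? N2-C7 forms, and N6-C3 forms. So a ring of five atoms closes, and in the product the ethyl group and the bromophenyl ring stand on neighbouring ring atoms.

As drawn, from left to right, this step is a 1,3-dipolar cycloaddition of an azide to an alkyne.

Where do the structures come from? The saddle point and the minima on both sides were optimised at B3LYP-D3(BJ)/def2-SVP, and at the saddle point the reacting atoms form a ring of five atoms. Every other level you meet today is a single point on those geometries. That leaves you with three questions. How high is the barrier at the geometry's own level? What does each of the other levels give? And how large is the reaction energy at each of them?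

Energies are given in electronic energy at B3LYP-D3(BJ)/def2-SVP in the gas phase and a barrier is counted from the separated molecules, unless something else is named. The geometry's own level gives a barrier of 12.6 kcal/mol at B3LYP-D3(BJ)/def2-SVP in the gas phase, in electronic energy, above the separated molecules.

Now keep the geometries and change the basis set alone, and you get a barrier of 16.6 kcal/mol at B3LYP-D3(BJ)/def2-TZVP//B3LYP-D3(BJ)/def2-SVP in the gas phase, in electronic energy, above the separated molecules. Go back to the first basis set and change the functional, and the calculation has a barrier of 12.3 kcal/mol at PBE0-D3(BJ)/def2-SVP//B3LYP-D3(BJ)/def2-SVP in the gas phase, in electronic energy, above the separated molecules.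

Three levels remain, and each differs from the geometry's own level in both functional and basis set. The first of them yields a barrier of 20.9 kcal/mol at M06-2X/def2-TZVP//B3LYP-D3(BJ)/def2-SVP in the gas phase, in electronic energy, above the separated molecules. The second comes out with a barrier of 20.2 kcal/mol at ωB97X-D/def2-TZVP//B3LYP-D3(BJ)/def2-SVP in the gas phase, in electronic energy, above the separated molecules. The third stands at a barrier of 18.2 kcal/mol at ωB97M-V/def2-TZVP//B3LYP-D3(BJ)/def2-SVP in the gas phase, in electronic energy, above the separated molecules.

What about the far end of the path, the product? Take the levels in the same order. You start from a reaction energy of -73.9 kcal/mol at B3LYP-D3(BJ)/def2-SVP in the gas phase, in electronic energy, between the separate, relaxed molecules of the two sides. The basis set change brings a reaction energy of -65.9 kcal/mol at B3LYP-D3(BJ)/def2-TZVP//B3LYP-D3(BJ)/def2-SVP in the gas phase, in electronic energy, between the separate, relaxed molecules of the two sides, and the functional change brings a reaction energy of -83.4 kcal/mol at PBE0-D3(BJ)/def2-SVP//B3LYP-D3(BJ)/def2-SVP in the gas phase, in electronic energy, between the separate, relaxed molecules of the two sides. The remaining three levels give a reaction energy of -70.8 kcal/mol at M06-2X/def2-TZVP//B3LYP-D3(BJ)/def2-SVP in the gas phase, in electronic energy, between the separate, relaxed molecules of the two sides, a reaction energy of -73.4 kcal/mol at ωB97X-D/def2-TZVP//B3LYP-D3(BJ)/def2-SVP in the gas phase, in electronic energy, between the separate, relaxed molecules of the two sides and a reaction energy of -74.3 kcal/mol at ωB97M-V/def2-TZVP//B3LYP-D3(BJ)/def2-SVP in the gas phase, in electronic energy, between the separate, relaxed molecules of the two sides.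

Now return to the barrier and set each level against the geometry's own level. What does the basis set change do? Here, from B3LYP-D3(BJ)/def2-SVP to B3LYP-D3(BJ)/def2-TZVP//B3LYP-D3(BJ)/def2-SVP the barrier, counted from the separated molecules, rises by 4.0 kcal/mol; both barriers are in electronic energy in the gas phase. And the functional change on the first basis set? In this case, from B3LYP-D3(BJ)/def2-SVP to PBE0-D3(BJ)/def2-SVP//B3LYP-D3(BJ)/def2-SVP the barrier, counted from the separated molecules, moves by 0.3 kcal/mol: the two values count as about the same; both barriers are in electronic energy in the gas phase.

Then come the three levels that differ in both respects. For the first of them, from B3LYP-D3(BJ)/def2-SVP to M06-2X/def2-TZVP//B3LYP-D3(BJ)/def2-SVP the barrier, counted from the separated molecules, rises by 8.3 kcal/mol; both barriers are in electronic energy in the gas phase. For the second, from B3LYP-D3(BJ)/def2-SVP to ωB97X-D/def2-TZVP//B3LYP-D3(BJ)/def2-SVP the barrier, counted from the separated molecules, rises by 7.6 kcal/mol; both barriers are in electronic energy in the gas phase. And for the third, from B3LYP-D3(BJ)/def2-SVP to ωB97M-V/def2-TZVP//B3LYP-D3(BJ)/def2-SVP the barrier, counted from the separated molecules, rises by 5.6 kcal/mol; both barriers are in electronic energy in the gas phase.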